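Read from the drawing `CC(C)[C:5]1=[CH:9][C@:7](C)([C:6](C)=O)[CH:3]=[CH:8]1>>CC(C)[C:5]1=[CH:8][CH:3]=[C:7](C)[C@H:9]1[C:6](C)=O`, the ring of the reactant has one saturated carbon, C7, which carries a methyl group and an acetyl group with C6 as its carbonyl carbon. The ring neighbour C9 bears a hydrogen and is double-bonded to C5, which carries the isopropyl group. The other neighbour of C7 is C3, double-bonded to C8, and C8 is bonded to C5. In the product, C9 is the saturated carbon and holds the hydrogen and the acetyl group, while C7 keeps the methyl group as an alkene carbon. The bond C6-C9 forms and C6-C7 breaks. C7-C3 rises to a double bond and C5-C8 rises to a double bond, while C9-C5 drops to a single bond and C8-C3 drops to a single bond. The step drawn here, read from left to right, is a [1,5]-sigmatropic shift of an acyl group around a cyclopentadiene ring.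

From these structures the forecaster reasoned that an acyl group would migrate comparatively well. It reasoned that the electrophilic carbonyl carbon could take up electron density from the diene while the bond to C7 loosened. A plain alkyl group should enjoy less of this help at the bridging transition state. The forecaster expected a barrier under that of a methyl migration and over that of a hydrogen migration. The quaternary carbon C7 should also ease the departure somewhat. The forecaster argued that the diene of the reactant bore only the isopropyl group. It reasoned that the methyl group on an alkene carbon would give the product a more substituted and more stable diene. A tertiary centre should replace the quaternary one, and the acetyl group should lose no conjugation on its saturated carbon. The forecaster expected the step to run modestly downhill.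

What follows is electronic energy at ωB97M-V/def2-TZVP on geometries from B3LYP-D3(BJ)/def2-SVP in the gas phase wherever nothing else is named, with each barrier counted from the reactant at its lowest located minimum. The calculation gives a barrier of 23.3 kcal/mol in electronic energy above the reactant at its lowest located minimum at ωB97M-V/def2-TZVP//B3LYP-D3(BJ)/def2-SVP in the gas phase. The blind forecast of 26.0 kcal/mol for the barrier in electronic energy above the reactant at its lowest located minimum at ωB97M-V/def2-TZVP//B3LYP-D3(BJ)/def2-SVP in the gas phase was 2.7 kcal/mol too high.

The count can also start from the minimum at the reactant end of the path, which gives a barrier of 23.0 kcal/mol in electronic energy above the minimum at the reactant end of the path at ωB97M-V/def2-TZVP//B3LYP-D3(BJ)/def2-SVP in the gas phase.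

Other levels can be set on the same structures. With the saddle point and the minima on both sides kept as optimised at B3LYP-D3(BJ)/def2-SVP, the barrier in electronic energy above the reactant at its lowest located minimum in the gas phase comes to 20.0 kcal/mol at B3LYP-D3(BJ)/def2-SVP, 21.6 kcal/mol at M06-2X/6-311+G(d,p), 18.9 kcal/mol at PBE0-D3(BJ)/def2-TZVP, 21.9 kcal/mol at ωB97X-D/def2-SVP and 23.3 kcal/mol at ωB97M-V/def2-TZVP. Each of them can then be read against the level of the geometries. Going from B3LYP-D3(BJ)/def2-SVP to M06-2X/6-311+G(d,p)//B3LYP-D3(BJ)/def2-SVP, in electronic energy in the gas phase, raises the barrier, counted from the reactant at its lowest located minimum, by 1.6 kcal/mol. Next, going from B3LYP-D3(BJ)/def2-SVP to ωB97X-D/def2-SVP//B3LYP-D3(BJ)/def2-SVP, in electronic energy in the gas phase, raises the barrier, counted from the reactant at its lowest located minimum, by 1.9 kcal/mol. Going from B3LYP-D3(BJ)/def2-SVP to PBE0-D3(BJ)/def2-TZVP//B3LYP-D3(BJ)/def2-SVP, in electronic energy in the gas phase, lowers the barrier, counted from the reactant at its lowest located minimum, by 1.1 kcal/mol.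

The step leads on to the product. It has a reaction energy in electronic energy between the minima at the two ends of the path at ωB97M-V/def2-TZVP//B3LYP-D3(BJ)/def2-SVP in the gas phase that comes to -1.5 kcal/mol. The path also has a reaction energy in electronic energy between the minima at the two ends of the path at B3LYP-D3(BJ)/def2-SVP in the gas phase that comes to -2.5 kcal/mol. The two sides have a reaction energy in electronic energy between the separate, relaxed molecules of the two sides at ωB97M-V/def2-TZVP//B3LYP-D3(BJ)/def2-SVP in the gas phase that comes to -2.3 kcal/mol. The blind forecast of -4.0 kcal/mol for the reaction energy in electronic energy between the separate, relaxed molecules of the two sides at ωB97M-V/def2-TZVP//B3LYP-D3(BJ)/def2-SVP in the gas phase was 1.7 kcal/mol too low, which counts as a hit.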